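The question is which bonds have to be made and broken, between which labelled atoms, in the step `O=[C:5]=[CH:9]F.c1csc([CH:7]=[O:8])c1>>O=[C:5]1[C@H:9](F)[C@@H:7](c2cccs2)[O:8]1`, and what each molecule on the two sides is.

The step drawn here, read from left to right, is a [2+2] cycloaddition of a ketene with a carbonyl compound to a beta-lactone.

The two bonds to be made are C9-C7 and C5-O8. Neither of them exists on the left side of the drawing. Nothing is cut outright, as every atom pair bonded on the left is still bonded on the right. C9-C5 drops to a single bond. C7-O8 drops to a single bond as well.

The first reactant, `O=[C:5]=[CH:9]F`, is fluoroketene: C5 is its central carbon and C9 its end carbon, with the fluorine and one hydrogen on C9. The second reactant, `[O:8]=[CH:7]c1cccs1`, is an aldehyde: C7 is its carbonyl carbon and O8 its carbonyl oxygen, with one hydrogen and a thiophene ring on C7, the thiophene being attached through its carbon next to sulfur.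

The right side holds one molecule, `O=[C:5]1[O:8][C@H:7](c2cccs2)[C@H:9]1F`, a lactone with a four-membered ring of three carbons and one oxygen. C5, the central carbon of the ketene, is the carbonyl carbon of the lactone, and O8 is its ring oxygen. C9 and C7 are stereocentres in the product, each drawn with a defined configuration.

Throughout this class two molecules become one; energies, geometries and harmonic frequencies alike come from B3LYP-D3(BJ)/def2-SVP, gas phase; each reaction energy is the difference between the separate, relaxed molecules of the two sides: what the product side has, less what the reactant side has.

For this step the calculation gives a reaction energy of -38.0 kcal/mol in electronic energy and of -33.7 kcal/mol with zero-point energy: its correction is +4.3 kcal/mol.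

Zero-point energy is what vibrations hold even at absolute zero; one molecule made from two has more vibrations than the two had together.

Class aside, over 22,029 computed steps in which two molecules become one, none larger than 28 non-hydrogen atoms, the median correction is +4.5 kcal/mol, four in five from +3.4 kcal/mol to +5.6 kcal/mol; where no class is known, add 4.5 kcal/mol to the electronic reaction energy and keep a margin of 1.1 kcal/mol. That margin comes from the classes counted, most of them cycloadditions, and holds less often outside them.

In this class by itself 383 steps are counted: a median correction of +4.8 kcal/mol, with four in five from +4.2 kcal/mol to +5.2 kcal/mol; the step told here stands inside that range.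

The reaction energy with zero-point energy of a further step of this class is estimated by its electronic reaction energy plus 4.8 kcal/mol, the margin being 0.6 kcal/mol, as far as that range reaches from the median; a margin here is on the correction alone, not on the reaction energy's own accuracy.

On this step, by the count of molecules alone, -38.0 kcal/mol plus 4.5 kcal/mol gives -33.5 kcal/mol, 0.2 kcal/mol from the computed -33.7 kcal/mol: inside the count's margin of 1.1 kcal/mol.

Worked with the class's median, -38.0 kcal/mol plus 4.8 kcal/mol comes to -33.2 kcal/mol, 0.5 kcal/mol from the computed -33.7 kcal/mol, inside the class's margin of 0.6 kcal/mol; of the two the rule by the count of molecules lands nearer.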